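Begin with what the drawings settle. The two reactants are `CC(=O)N(C)[C:10]1=[C:1](C)[C:5](=[O:6])[C:9](=[O:4])[O:2]1` and `CC(=O)O[C:10]1=[C:1](C)[C:5](=[O:6])[C:9](=[O:4])[O:2]1`, and each is drawn with a five-membered ring. The atoms in that ring run C10, C1, C5, C9, O2 and back to C10, with a methyl group on C1, O6 on C5 and O4 on C9. Two bonds break, O2-C9 and C9-C5, and C9 leaves with O4 as carbon monoxide. What remains is an open chain, drawn as `CC(=O)N(C)[C:10](=[O:2])[C:1](C)=[C:5]=[O:6]` for the one member and `CC(=O)O[C:10](=[O:2])[C:1](C)=[C:5]=[O:6]` for the other. O2-C10 rises to a double bond, C1-C10 drops to a single bond, C5-C1 rises to a double bond, and C9-O4 rises to a triple bond in the carbon monoxide.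

The one group that differs stands on C10: acetyl(methyl)amino, bound through nitrogen, or acetoxy, bound through oxygen. C10 is a reacting atom, then, though it keeps both of its ring neighbours. It is bonded to O2, one end of a breaking bond. C5, an end of the other breaking bond, is reached from C10 through C1.

Three things are still open. Does the swap reach the barrier? Does it reach O2-C9? Does it reach C9-C5? For the energies, the level is ωB97M-V/def2-TZVP//B3LYP-D3(BJ)/def2-SVP in the gas phase and the energies are given in electronic energy, unless something else is named; a barrier is counted from the minimum at the reactant end of the path. From the acetoxy member to the acetyl(methyl)amino member the barrier in electronic energy above the minimum at the reactant end of the path at ωB97M-V/def2-TZVP//B3LYP-D3(BJ)/def2-SVP in the gas phase goes up by 4.1 kcal/mol, from 22.6 kcal/mol to 26.7 kcal/mol. Does that gap hang on the method? The calculation behind the geometries has a barrier for the acetoxy member of 22.8 kcal/mol in electronic energy above the minimum at the reactant end of the path at B3LYP-D3(BJ)/def2-SVP in the gas phase. Beside it stands a barrier for the acetyl(methyl)amino member of 28.8 kcal/mol in electronic energy above the minimum at the reactant end of the path at B3LYP-D3(BJ)/def2-SVP in the gas phase.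

A barrier says nothing yet about the bonds, so the saddle points have to be examined one bond at a time. For the bonds, the bond orders are of Wiberg's kind, in the IAO basis, at B3LYP-D3(BJ)/def2-SVP. O2-C9 comes up for inspection with its O2 directly on C10. The two members are about the same in the O2-C9 distance and the share of its change in bond order that O2-C9 has made, all at the transition state.

Next is C9-C5. How long is it in each member? C9-C5 at the transition state of the acetoxy member, 2.00 Å, is shorter than that bond at the transition state of the acetyl(methyl)amino member, 2.07 Å. And how far has it changed? The share of its change in bond order that C9-C5 has made at the transition state of the acetoxy member, 53%, is smaller than that at the transition state of the acetyl(methyl)amino member, 59%.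

Which of the two breaking bonds has come further within each member? At the transition state of the acetoxy member, O2-C9 is further along than C9-C5, and at the transition state of the acetyl(methyl)amino member, O2-C9 is further along than C9-C5. Where on the path do the saddle points stand? In the calculation, the transition state is late in both members.

Where does each step end, measured from its start? The reaction energy in electronic energy between the minima at the two ends of the path at ωB97M-V/def2-TZVP//B3LYP-D3(BJ)/def2-SVP in the gas phase for the acetoxy member, 6.1 kcal/mol, is lower than that for the acetyl(methyl)amino member, 10.0 kcal/mol.

Does the C9-C5 distance at the transition state go with the barrier in these two members?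

In this pair the lower barrier in electronic energy above the minimum at the reactant end of the path at ωB97M-V/def2-TZVP//B3LYP-D3(BJ)/def2-SVP in the gas phase goes with the shorter C9-C5 distance at the transition state.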